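The bonds to be made and broken are named by the atom labels of this drawing: `C=C[N:9]=[N+:8]=[N-:4].c1ccc(C[C:3]#[CH:1])nc1>>C=C[n:9]1[n:8][n:4][cH:1][c:3]1Cc1ccccn1`. As drawn, from left to right, this step is a 1,3-dipolar cycloaddition of an azide to an alkyne. On the left stand two separate molecules. The azide carries a vinyl group on N9, and its nitrogen chain runs from N9 through N8 to N4, with a positive formal charge on N8 and a negative one on N4. The alkyne ends in C1, which bears a hydrogen. Its other triple-bonded carbon, C3, bears a methylene group, and that methylene joins C3 to a pyridine ring at the ring carbon next to the ring nitrogen. On the right stands one molecule, a triazole, drawn with no formal charges. Two bonds form: N9-C3 is one new bond and N4-C1 is the other. They close a five-membered ring of N9, N8, N4, C1 and C3. The drawing shows no bond breaking, but the triple bond between C3 and C1 is gone, and the two carbons stand as ring neighbours. In the product, the vinyl group on N9 and the methylene on C3 sit on adjacent ring atoms, and the hydrogen on C1 sits next to N4. One set of geometries, optimised at B3LYP-D3(BJ)/def2-SVP, serves both levels; each reaction energy is taken between the separate, relaxed molecules of the two sides; the comparison is of electronic energies in the gas phase. For this step the calculation gives a reaction energy of -73.5 kcal/mol at B3LYP-D3(BJ)/def2-SVP and of -65.3 kcal/mol at B3LYP-D3(BJ)/def2-TZVP: the reaction energy shifts by +8.2 kcal/mol. Over 427 counted steps of this class, the shift has its median at +8.2 kcal/mol; +7.1 kcal/mol to +9.3 kcal/mol holds eight of ten; this step, one of those counted, lies inside that span. As to a further step of the class, the estimate of the reaction energy at B3LYP-D3(BJ)/def2-TZVP is the value at B3LYP-D3(BJ)/def2-SVP plus 8.2 kcal/mol; the margin is 1.1 kcal/mol, that span's farthest reach from its median; what the margin covers is the shift's spread among the counted steps, not the error of either level. Worked on this step, -73.5 kcal/mol plus 8.2 kcal/mol makes -65.3 kcal/mol: the value at B3LYP-D3(BJ)/def2-TZVP, to the tenth.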